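In `Fc1ccccc1[C:7]1=[CH:2][CH2:8][N:5]=[N:9][CH2:6]1>>Fc1ccccc1[C:7]([CH:2]=[CH2:8])=[CH2:6].[N:5]#[N:9]`, two bonds have to break, C8-N5 and C6-N9, and the four remaining changes are changes of bond order. C8-C2 rises to a double bond, C7-C6 rises to a double bond, N9-N5 rises to a triple bond, and C2-C7 drops to a single bond. The reactant is a six-membered ring bearing a fluorophenyl group. Around that ring the atoms run C7, C2, C8, N5, N9 and C6, and C7 carries the fluorophenyl group.

The step drawn here, read from left to right, is a retro-Diels-Alder loss of dinitrogen from a 3,6-dihydropyridazine to a diene.

How high is the saddle point that separates these two ends? Which kind of energy does that height refer to, and from which point on the path does the count begin? One saddle point can carry several correct numbers, and each of them answers a differently worded question.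

For the discussion that opens here, the level is ωB97M-V/def2-TZVP//B3LYP-D3(BJ)/def2-SVP in the gas phase and the energies are given in electronic energy, unless something else is named; a barrier is counted from the reactant at its lowest located minimum. On its way to the diene and dinitrogen, the molecule has to pass a barrier in electronic energy above the reactant at its lowest located minimum at ωB97M-V/def2-TZVP//B3LYP-D3(BJ)/def2-SVP in the gas phase that comes to 13.9 kcal/mol. This is the bare electronic figure, and the vibrations have yet to enter.

What happens once the zero-point term is included? The calculation has a barrier in electronic energy with zero-point energy above the reactant at its lowest located minimum at ωB97M-V/def2-TZVP//B3LYP-D3(BJ)/def2-SVP in the gas phase that comes to 12.2 kcal/mol.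

The enthalpy of activation is the enthalpy of the saddle point minus that of the reactant, with the thermal terms included beside the zero-point term. In that kind of energy the step comes with a barrier in enthalpy above the reactant at its lowest located minimum at ωB97M-V/def2-TZVP//B3LYP-D3(BJ)/def2-SVP in the gas phase that comes to 12.3 kcal/mol. Counted as a shift, going from electronic energy to enthalpy at B3LYP-D3(BJ)/def2-SVP in the gas phase lowers the barrier, counted from the reactant at its lowest located minimum, by 1.6 kcal/mol.

Free energy comes next, and the harmonic treatment arrives at a barrier in free energy (harmonic, 1 atm) above the reactant at its lowest located minimum at ωB97M-V/def2-TZVP//B3LYP-D3(BJ)/def2-SVP in the gas phase that comes to 12.0 kcal/mol. What does the treatment of the low modes change? Handled after Grimme, those modes leave the step with a barrier in free energy (low modes after Grimme, 1 atm) above the reactant at its lowest located minimum at ωB97M-V/def2-TZVP//B3LYP-D3(BJ)/def2-SVP in the gas phase that comes to 12.1 kcal/mol.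

The standard state remains. Under the harmonic treatment, the step at the other standard state has a barrier in free energy (harmonic, 1 M) above the reactant at its lowest located minimum at ωB97M-V/def2-TZVP//B3LYP-D3(BJ)/def2-SVP in the gas phase that comes to 12.0 kcal/mol. With the low modes after Grimme, the corresponding figure is a barrier in free energy (low modes after Grimme, 1 M) above the reactant at its lowest located minimum at ωB97M-V/def2-TZVP//B3LYP-D3(BJ)/def2-SVP in the gas phase that comes to 12.1 kcal/mol.

From where is all this counted? Each figure so far starts from the reactant at its lowest located minimum. The minimum at the reactant end of the path is a starting point of its own, and from it the path shows a barrier in electronic energy above the minimum at the reactant end of the path at ωB97M-V/def2-TZVP//B3LYP-D3(BJ)/def2-SVP in the gas phase that comes to 13.0 kcal/mol.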